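`[CH:2]#[N+:1][CH2-:4].CC/[CH:7]=[CH:3]/[N+](=O)[O-]`

Two bonds to make, C2-C7 and C4-C3, and none drawn as broken outright, all read off this drawing: `[CH:2]#[N+:1][CH2-:4].CC/[CH:7]=[CH:3]/[N+](=O)[O-]>>CC[C@H:7]1[CH:2]=[N:1][CH2:4][C@@H:3]1[N+](=O)[O-]`.

The step drawn here, read from left to right, is a 1,3-dipolar cycloaddition of a nitrile ylide to an alkene.

Ylide, for my notes: three heavy atoms in a row. C2 is a carbon with one hydrogen, triple-bonded to N1, and N1 is singly bonded to C4, a methylene end. N1 carries the formal plus and C4 the formal minus. The alkene is a four-carbon chain with its double bond, C7-C3, at the end that bears the nitro group. C3 holds the nitro group and one hydrogen, C7 holds an ethyl group and one hydrogen, and the nitro and ethyl groups stand trans across the double bond as drawn.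

The product side is one molecule, a five-membered ring with a single nitrogen in it. C2-C7 joins one end of the ylide to the ethyl-bearing carbon, and C4-C3 joins the other end to the nitro-bearing carbon. C7-C3 drops to a single bond. The carbon-nitrogen triple bond of the ylide is a double bond in the ring. The formal charges on N1 and C4 are gone. C7 and C3 are both stereocentres in the product, each drawn with a defined configuration.

Energies, geometries and harmonic frequencies alike come from B3LYP-D3(BJ)/def2-SVP, gas phase; both reaction energies are differences between the separate, relaxed molecules of the two sides, product side less reactant side; the class is one in which two molecules become one; 298.15 K, every species an ideal gas at 1 atm. This step's reaction energy is -70.3 kcal/mol in electronic energy and -51.3 kcal/mol in free energy: a correction of +19.0 kcal/mol. +14.1 kcal/mol is the entropy term by itself: two freely moving molecules have become one, which trades translation and rotation for vibration; zero-point energy and thermal enthalpy make up the other +4.9 kcal/mol of the correction. Whatever the class, over 22,021 computed steps in which two molecules become one, the largest with 28 non-hydrogen atoms, the median correction is +18.1 kcal/mol, four in five from +16.1 kcal/mol to +19.7 kcal/mol; for a step whose class is not counted, that gives: electronic reaction energy plus 18.1 kcal/mol, margin 2.0 kcal/mol. That margin comes from the classes counted, most of them cycloadditions, and does not hold for every class: many steps that join two molecules add only about 15 kcal/mol. For the 262 steps counted in this class alone the correction has a median of +19.4 kcal/mol and spans +18.3 kcal/mol to +20.3 kcal/mol in four cases of five; the step told here stands inside that range. Knowing the class sharpens the estimate: add 19.4 kcal/mol to the electronic reaction energy of a further step to reach the one in free energy, margin 1.1 kcal/mol, that range's farthest reach from its median; a margin here is on the correction alone, not on the reaction energy's own accuracy. On this step, by the count of molecules alone, -70.3 kcal/mol plus 18.1 kcal/mol gives -52.2 kcal/mol, 0.9 kcal/mol from the computed -51.3 kcal/mol: inside the count's margin of 2.0 kcal/mol. The class's rule, worked likewise: -70.3 kcal/mol plus 19.4 kcal/mol gives -50.9 kcal/mol, 0.4 kcal/mol from the computed -51.3 kcal/mol, inside the class's margin of 1.1 kcal/mol; of the two the class's rule lands nearer.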